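The azide `COC[N:8]=[N+:1]=[N-:6]` carries a methoxymethyl group on N8, one end of the chain N8, N1, N6, and N6 at the other end bears no substituent. The alkyne `COC(OC)[C:7]#[CH:4]` has a dimethoxymethyl group on C7, and its other end, C4, bears a hydrogen. In the product `COC[n:8]1[n:1][n:6][c:7](C(OC)OC)[cH:4]1`, N8 is bonded to C4 and N6 to C7. Two bonds form, N8-C4 and N6-C7, and a five-membered ring closes through N8, N1, N6, C7 and C4. The methoxymethyl group stays on N8, and the dimethoxymethyl group stays on C7, next to N6. The step drawn here, read from left to right, is a 1,3-dipolar cycloaddition of an azide to an alkyne.

The saddle point and the minima on both sides were optimised at B3LYP-D3(BJ)/def2-SVP. Every other level named in what comes is a single point on those geometries. How high does the barrier come out at the level of the optimisation? What does each further level give for the same saddle point? What reaction energy goes with each level? And by how much does each barrier differ from the first one?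

The level is B3LYP-D3(BJ)/def2-SVP in the gas phase, the energies are given in electronic energy and a barrier is counted from the separated molecules, unless something else is named. The step has a 12.7 kcal/mol barrier in electronic energy above the separated molecules at B3LYP-D3(BJ)/def2-SVP in the gas phase. Three further levels share the basis set of the optimisation. The first of them brings an 18.8 kcal/mol barrier in electronic energy above the separated molecules at B3LYP/def2-SVP//B3LYP-D3(BJ)/def2-SVP in the gas phase. The second brings a 12.4 kcal/mol barrier in electronic energy above the separated molecules at PBE0-D3(BJ)/def2-SVP//B3LYP-D3(BJ)/def2-SVP in the gas phase, and the third a 16.4 kcal/mol barrier in electronic energy above the separated molecules at ωB97X-D/def2-SVP//B3LYP-D3(BJ)/def2-SVP in the gas phase. Two levels carry other basis sets. One of them gives an 11.8 kcal/mol barrier in electronic energy above the separated molecules at B3LYP-D3(BJ)/6-31G(d)//B3LYP-D3(BJ)/def2-SVP in the gas phase, and the other gives an 18.2 kcal/mol barrier in electronic energy above the separated molecules at ωB97X-D/6-311+G(d,p)//B3LYP-D3(BJ)/def2-SVP in the gas phase.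

Now the two ends of the step. The passage from azide and alkyne to the ring has a reaction energy of -77.5 kcal/mol in electronic energy between the separate, relaxed molecules of the two sides at B3LYP-D3(BJ)/def2-SVP in the gas phase. In the same order of levels, the calculation next has a reaction energy of -72.1 kcal/mol in electronic energy between the separate, relaxed molecules of the two sides at B3LYP/def2-SVP//B3LYP-D3(BJ)/def2-SVP in the gas phase. Then comes a reaction energy of -87.0 kcal/mol in electronic energy between the separate, relaxed molecules of the two sides at PBE0-D3(BJ)/def2-SVP//B3LYP-D3(BJ)/def2-SVP in the gas phase, and then a reaction energy of -84.5 kcal/mol in electronic energy between the separate, relaxed molecules of the two sides at ωB97X-D/def2-SVP//B3LYP-D3(BJ)/def2-SVP in the gas phase. The two levels with other basis sets bring a reaction energy of -77.6 kcal/mol in electronic energy between the separate, relaxed molecules of the two sides at B3LYP-D3(BJ)/6-31G(d)//B3LYP-D3(BJ)/def2-SVP in the gas phase and a reaction energy of -78.1 kcal/mol in electronic energy between the separate, relaxed molecules of the two sides at ωB97X-D/6-311+G(d,p)//B3LYP-D3(BJ)/def2-SVP in the gas phase.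

How far does each barrier stand from the one at the level of the optimisation? Taking the levels in the same order once again, in electronic energy in the gas phase, the change from B3LYP-D3(BJ)/def2-SVP to B3LYP/def2-SVP//B3LYP-D3(BJ)/def2-SVP raises the barrier, counted from the separated molecules, by 6.1 kcal/mol. For the next level on that basis set, in electronic energy in the gas phase, the change from B3LYP-D3(BJ)/def2-SVP to PBE0-D3(BJ)/def2-SVP//B3LYP-D3(BJ)/def2-SVP moves the barrier, counted from the separated molecules, by 0.3 kcal/mol: the two values count as about the same. For the third, in electronic energy in the gas phase, the change from B3LYP-D3(BJ)/def2-SVP to ωB97X-D/def2-SVP//B3LYP-D3(BJ)/def2-SVP raises the barrier, counted from the separated molecules, by 3.7 kcal/mol. Turning to the other basis sets, in electronic energy in the gas phase, the change from B3LYP-D3(BJ)/def2-SVP to B3LYP-D3(BJ)/6-31G(d)//B3LYP-D3(BJ)/def2-SVP moves the barrier, counted from the separated molecules, by 0.9 kcal/mol: the two values count as about the same. Last of all, in electronic energy in the gas phase, the change from B3LYP-D3(BJ)/def2-SVP to ωB97X-D/6-311+G(d,p)//B3LYP-D3(BJ)/def2-SVP raises the barrier, counted from the separated molecules, by 5.5 kcal/mol.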